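`CC(=O)[C:6]#[N+:9][O-:3].CS/[CH:2]=[CH:4]/C`

C6 of `CC(=O)[C:6]#[N+:9][O-:3]` carries an acetyl group: its carbonyl carbon is bonded directly to C6, and a methyl group completes it. C6 has no other substituent. It is triple-bonded to N9, which bears the formal plus charge, and N9 is bonded to O3, which bears the formal minus charge. The reacting end of this molecule is thus a chain of three atoms, C6, N9 and O3, with the acetyl group on its carbon end.

The partner, `CS/[CH:2]=[CH:4]/C`, has a carbon-carbon double bond between C2 and C4. C2 carries a sulfur atom, which in turn carries a methyl group, and C4 carries a plain methyl group. Each of these two carbons also has one hydrogen, and the sulfur group and the methyl group are drawn on opposite sides of the double bond, the (E) arrangement.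

Two bonds form in this step: C6-C2 joins the carbon end of the chain to the sulfur-bearing carbon, and O3-C4 joins the oxygen end to the methyl-bearing carbon. In the same step C2-C4 drops to a single bond and C6-N9 drops to a double bond. The formal charges on N9 and O3 are gone from the drawn product.

The product, `CS[C@H:2]1[C:6](C(C)=O)=[N:9][O:3][C@@H:4]1C`, is a ring of five atoms, running C2, C6, N9, O3, C4 and back to C2. The acetyl group stays on C6, the ring carbon next to N9. The sulfur with its methyl group stays on C2, which lies between C6 and C4. The methyl group stays on C4, the ring neighbour of O3. C2 and C4 each keep one hydrogen, and each is drawn as a stereocentre with a set configuration.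

30 reactions that we have computed ourselves make up a card of this reaction's class: each, as drawn, a 1,3-dipolar cycloaddition of a nitrile oxide to an alkene, each with a path that joins its two ends; all of them pair a nitrile oxide with an (E)-1,2-disubstituted alkene, come from parent structures in which the group on the nitrile oxide's carbon and the (E) group across the double bond from the methyl group are varied, and have 9 to 11 non-hydrogen atoms in all. The level is ωB97M-V/def2-TZVP//B3LYP-D3(BJ)/def2-SVP in the gas phase, the energies are electronic, and a barrier counts from the separated molecules. On the card the middle eight tenths of the barriers run from 8.8 kcal/mol to 14.7 kcal/mol, around a median of 11.7 kcal/mol. The card's test on itself: each member is left out in turn and given the median of the others; the mean absolute error is 2.4 kcal/mol, and 43% of the estimates lie within two kcal/mol. This reaction's own estimate, made without it, is 11.4 kcal/mol. Its calculated barrier is 14.4 kcal/mol. Among the card's barriers this one lies inside the span that holds eight of ten. The estimate missed by 3.0 kcal/mol, too low; that is larger than the card's mean error of 2.4 kcal/mol. At the saddle point, C6-C2: between 2.12 Å and 2.23 Å in eight of ten of the card's reactions, 2.19 Å by the card's estimate, 2.20 Å in the calculation; O3-C4: between 2.19 Å and 2.61 Å in eight of ten of the card's reactions, 2.39 Å by the card's estimate, 2.34 Å in the calculation. By how far its bonds have changed, this is an early transition state.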